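Let's start with what the forecaster could see, and what it could not. It had the structures of this step, the list of bonds that change, the level and the medium; it had no number from the calculation. You get the same view. Look at the reaction as drawn: `[H]/[N:1]=[CH:6]/[CH:5]=[C:3](/C)O[CH3:9]>>C[C:3]1(/[CH:5]=[CH:6]\[NH2:1])O[CH2:9]1`.

What do you see on the left? C3 carries a methyl group and an oxygen, and that oxygen carries the methyl carbon C9. A double bond joins C3 to C5, C6 is joined to C5, and a double bond joins C6 to N1. On the right, C3, the oxygen and C9 make a three-membered ring, and H9 has moved from C9 to N1.

What must change? C3-C9 forms, N1-H9 forms and C9-H9 breaks. C5-C6 rises to a double bond. N1-C6 drops to a single bond, and C3-C5 drops to a single bond. At the transition state the reacting atoms form a ring of six atoms.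

So what should all this cost? The forecaster reasoned that H9 had to leave a strong bond on a methyl carbon next to oxygen, and mistook that carbon for unactivated, though the oxygen weakens the bond somewhat. It argued that the imine nitrogen was only a modest base. It thought that closing a small ring would store energy and release none. It reasoned that trading the imine and the enol ether for an enamine and a ring ether would cost conjugation. The forecaster pictured the route of H9 as geometrically awkward. It concluded that the barrier should lie well above that of a simple hydrogen shift.

The step was thought to be strongly uphill. The forecaster inferred that the transition state should look like the product, with a late position on the path. The C9-H9 bond should be strongly stretched there, and the N1-H9 bond should be nearly formed.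

Now open the calculation. The saddle point comes with a single imaginary frequency of 529i cm-1. What moves in that mode? C9-H9 makes up 59% of the stretching of the three forming and breaking bonds in the imaginary mode, C3-C9 makes up 32% of the stretching of the three forming and breaking bonds in the imaginary mode, and N1-H9 makes up 10% of the stretching of the three forming and breaking bonds in the imaginary mode.

Take C9-H9, the bond that breaks. The path opens with a C9-H9 distance of 1.10 Å at the reactant end of the path, and the transition state has a C9-H9 distance of 1.78 Å at the transition state. The forecast of 1.45 Å for C9-H9 is 0.33 Å shorter than the calculated value.

On the nitrogen side, the product end of the path has an N1-H9 distance of 1.02 Å at the product end of the path, and the transition state has an N1-H9 distance of 1.07 Å at the transition state. The forecast of 1.25 Å for N1-H9 is 0.18 Å longer than the calculated value.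

What of C3-C9, the new bond of the ring? The calculation has a C3-C9 distance of 2.04 Å and then a C3-C9 distance of 1.48 Å at the product end of the path.

How far have these bonds come? By bond order is meant the Wiberg bond order in the IAO basis, by charge the IAO charge, at B3LYP-D3(BJ)/def2-SVP. At the transition state you read a bond order of 0.75 for N1-H9 at the transition state, a bond order of 0.16 for C9-H9 and a bond order of 0.41 for C3-C9. The chain from N1 to C3 carries a bond order of 1.35 for N1-C6, a bond order of 1.47 for C5-C6 and a bond order of 1.34 for C3-C5. C9-H9 has made 83% of its change in bond order, and N1-H9 has made 85% of its change in bond order. Meanwhile C3-C9 has made 42% of its change in bond order. The three forming and breaking bonds have made 70% of their change in bond order on average, and the calculation adds a synchronicity of 0.80 at the transition state.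

Where on the path does that put the saddle point? The blind forecast that the transition state would be late holds: this is a late transition state. The path has a single stage, and along the path N1-H9 and C9-H9 change together. Along the path C9-H9 changes before C3-C9, and along the path C3-C9 lags behind N1-H9.

What about charge? On the carbon that gives up the hydrogen, the calculation pairs C9 with a charge of -0.19 e at the reactant end of the path with C9 with a charge of -0.32 e at the transition state. The hydrogen in transit goes with H9 with a charge of 0.16 e at the reactant end of the path and H9 with a charge of 0.24 e at the transition state.

Now to the energy. Energies are given in electronic energy at ωB97M-V/def2-TZVP//B3LYP-D3(BJ)/def2-SVP in the gas phase, unless something else is named, and a barrier is counted from the minimum at the reactant end of the path. Between the two ends, the calculation gives a 0.0 kcal/mol reaction energy in electronic energy between the minima at the two ends of the path at ωB97M-V/def2-TZVP//B3LYP-D3(BJ)/def2-SVP in the gas phase. At this level and between these minima, the forecast that the step would be strongly uphill does not hold.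

How high is the climb between them? On the geometries optimised at B3LYP-D3(BJ)/def2-SVP, the saddle point's and those of the minima on both sides, the barrier in electronic energy above the minimum at the reactant end of the path in the gas phase comes to 52.0 kcal/mol at B3LYP-D3(BJ)/def2-SVP, 54.5 kcal/mol at M06-2X/def2-TZVP and 54.3 kcal/mol at ωB97M-V/def2-TZVP. The blind forecast of 58.0 kcal/mol for the barrier in electronic energy above the minimum at the reactant end of the path at ωB97M-V/def2-TZVP//B3LYP-D3(BJ)/def2-SVP in the gas phase lies 3.7 kcal/mol over the calculated value.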